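On seeing the structures, the forecaster pictured a double hydrogen transfer in which the two hydrogens would travel within one cyclic arrangement. What the drawing itself fixes can be set down beforehand. The reaction is `[OH:9][CH3:7].CC(N)[C:2](N)=[O:8]>>[O:9]=[CH2:7].CC(N)[CH:2](N)[OH:8]`. Partner A is `[CH3:7][OH:9]`, which bears H9, H7, C7 and O9, and partner B is `CC(N)[C:2](N)=[O:8]`, which bears C2 and O8. Two bonds form, C2-H7 and O8-H9, and two bonds break, C7-H7 and O9-H9. In the drawn structures C7-O9 rises to a double bond, and C2-O8 drops to a single bond. C2 carries an amino group of its own as well as the carbon that bears the methyl group and the second amino group. The reacting atoms C7, H7, C2, O8, H9 and O9 make up a ring of six atoms at the transition state.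

The forecaster reasoned that the nitrogen attached to C2 would feed its lone pair into the carbonyl group, and that C2 should therefore be a poor acceptor for the hydrogen arriving from carbon. It thought that giving up this conjugation would be costly, and that the neighbouring aminoalkyl group should do nothing to help the transfer. The forecaster argued that cyclic transfers of this kind without a catalyst would be demanding even for carbonyl groups that accept readily, so that the amide should push the barrier up further. The forecaster judged the step to be energetically unfavourable overall, and from this it expected a transition state lying toward the product side. On the same reasoning the hydrogen on its way to C2 was expected to sit close to C2, and the hydrogen on its way to O8 should by then have all but arrived.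

The geometry comes first. For the carbon-to-carbon transfer, the optimised saddle point has C2-H7 measuring 1.34 Å at the transition state and C7-H7 measuring 1.39 Å. The forecast of 1.30 Å for C2-H7 came out 0.04 Å too short, which counts as a hit. For reference, the two ends of the path show C7-H7 measuring 1.11 Å at the reactant end of the path and C2-H7 measuring 1.12 Å at the product end of the path. The oxygen-to-oxygen transfer is described by O8-H9 measuring 1.06 Å at the transition state and O9-H9 measuring 1.39 Å. As to the bond to O8, the forecast of 1.08 Å for O8-H9 came out 0.02 Å too long, which counts as a hit. The stationary point carries a single imaginary frequency of 1064i cm-1. Within that mode, of the stretching of the four forming and breaking bonds in the imaginary mode, C2-H7 makes up 38%, and of the stretching of the four forming and breaking bonds in the imaginary mode, C7-H7 makes up 37%.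

The lengths say where the atoms are; how far the bonding has changed is a separate question and needs a definition: by bond order is meant the Wiberg bond order in the IAO basis, by charge the IAO charge, at B3LYP-D3(BJ)/def2-SVP. In these terms, C2-H7 has made 52% of its change in bond order at the transition state, and C7-H7 has made 54% of its change in bond order. For the two bonds to H9, O8-H9 has made 72% of its change in bond order, and O9-H9 has made 71% of its change in bond order. The two carbon-oxygen bonds that only change their order show a C7-O9 bond order of 1.43 and a C2-O8 bond order of 1.16. Over the whole set, on average the four forming and breaking bonds stand at 62% of their change in bond order. On the position of the saddle point along the path, the blind forecast that the transition state would be late holds: this is a late transition state. The calculation also finds that along the path the bonds change in one stage.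

The energies remain, and they need a convention: energies are given in electronic energy at ωB97M-V/def2-TZVP//B3LYP-D3(BJ)/def2-SVP in the gas phase, unless something else is named, and a barrier is counted from the complex of the two partners. Between its two ends the path has a reaction energy of 29.6 kcal/mol in electronic energy between the minima at the two ends of the path at ωB97M-V/def2-TZVP//B3LYP-D3(BJ)/def2-SVP in the gas phase. A decomposition is available from the other starting point, the separated molecules: the 82.3 kcal/mol of electronic energy to distort partner A, the 24.0 kcal/mol of electronic energy to distort partner B and the electronic interaction energy of -72.5 kcal/mol between them add up to the barrier of 33.8 kcal/mol in electronic energy above the separated molecules at B3LYP-D3(BJ)/def2-SVP in the gas phase. Counted from the complex, the computed climb is a barrier in electronic energy above the complex of the two partners at ωB97M-V/def2-TZVP//B3LYP-D3(BJ)/def2-SVP in the gas phase that comes to 49.8 kcal/mol. Regarding this quantity, the blind forecast of 48.0 kcal/mol for the barrier in electronic energy above the complex of the two partners at ωB97M-V/def2-TZVP//B3LYP-D3(BJ)/def2-SVP in the gas phase came out 1.8 kcal/mol too low, which counts as a hit.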